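What do the two changing bonds look like at the transition state of the step below, and what does that structure cost in energy? The step in question is `[nH]1nc(c(c1)C[N:8]([C@@H](c1ccncc1)c1ccc(cc1)OC)CCC[CH2:1][Br:3])-c1ccc(F)cc1>>c1cc(ccc1[C@@H]([N+:8]1(CCC[CH2:1]1)Cc1c(n[nH]c1)-c1ccc(F)cc1)c1ccncc1)OC.[Br-:3]`. As drawn, the step is a ring closure in which an amine drives out bromide from its own chain. The new bond is N8-C1, and the bond that breaks is C1-Br3. In the reactant, N8 carries three carbon groups: the four-carbon chain that terminates in C1, a methylene linked to a pyrazole ring bearing a fluorophenyl group, and a stereogenic methine carbon bearing a methoxyphenyl ring and a pyridine ring. C1 is a methylene carbon with two hydrogens and Br3. In the product, N8 carries four carbon groups and a formal positive charge, and Br3 stands apart as bromide. The new ring in the product has five members.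

How stretched is the bond to bromine, and how close has the nitrogen come to C1? The reactant has C1-Br3 at 1.95 Å at the reactant end of the path. The optimised saddle point has lengths of 2.01 Å for N8-C1 and 2.58 Å for C1-Br3 at the transition state. The product has N8-C1 measuring 1.54 Å at the path's end. How much bonding do the two distances at the saddle point carry? Here, the Wiberg bond orders come from GFN2-xTB. The transition state has a bond order of 0.37 for N8-C1 at the saddle and a bond order of 0.50 for C1-Br3.

How high does this structure lie in energy? The energies and geometries stem from the neural network potential OrbMol v2. For the energies, numbers mean gas-phase electronic energy, measured from the minimum on the reactant side, where nothing else is named. The calculation places the transition state at a barrier of 29.5 kcal/mol. And what separates the two sides of the step? The computed balance is a 16.6 kcal/mol reaction energy, between the minima at either end, with the products still together as an ion pair. A single initial conformer stands behind the barrier. The potential approximates ωB97M-V/def2-TZVPD. The uphill reaction energy belongs to the gas phase. A polar solvent stabilises the ammonium and bromide ions, and there such a ring closure runs downhill.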